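Notes to self on the acyl shift in `C[C:6](=O)[O:9][C:8](N)=[C:5](C)C`. Start from what sits where. C6 is the carbonyl carbon of an acetyl group: it bears a methyl group, a doubly bonded oxygen, and the ester oxygen O9. O9 is bonded on its other side to C8. C8 carries an amino group and is doubly bonded to C5, and C5 carries two methyl groups. The product is `C[C:6](=O)[C:5](C)(C)[C:8](N)=[O:9]`: here the acetyl carbon C6 sits on C5, which is now a quaternary carbon, and C8 is the carbon of a primary amide.

Reading the change off the two drawings: C6-C5 forms, C6-O9 breaks, C8-O9 rises to a double bond, and C8-C5 drops to a single bond. The acetyl group leaves the oxygen and ends up on the carbon two atoms along. At the saddle point the reacting atoms C6, O9, C8 and C5 form a ring of four atoms.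

The saddle point and the minima on both sides were optimised at B3LYP-D3(BJ)/def2-SVP; the other levels are single points on those geometries. Questions to keep open: how high is the climb at the geometry's own level, and what does each of the other levels give for the same step?

Convention for everything below: energies are given in electronic energy at B3LYP-D3(BJ)/def2-SVP in the gas phase, unless something else is named, and a barrier is counted from the minimum at the reactant end of the path. For the acyl shift the calculation gives a 30.3 kcal/mol barrier in electronic energy above the minimum at the reactant end of the path at B3LYP-D3(BJ)/def2-SVP in the gas phase. The energy balance of the step comes out as a reaction energy of -16.4 kcal/mol in electronic energy between the minima at the two ends of the path at B3LYP-D3(BJ)/def2-SVP in the gas phase.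

Now the other levels, one at a time. The next one yields a 34.4 kcal/mol barrier in electronic energy above the minimum at the reactant end of the path at M06-2X/def2-TZVP//B3LYP-D3(BJ)/def2-SVP in the gas phase. As for the shift, in electronic energy in the gas phase, the change from B3LYP-D3(BJ)/def2-SVP to M06-2X/def2-TZVP//B3LYP-D3(BJ)/def2-SVP raises the barrier, counted from the minimum at the reactant end of the path, by 4.0 kcal/mol. Its balance between the two ends is a reaction energy of -15.5 kcal/mol in electronic energy between the minima at the two ends of the path at M06-2X/def2-TZVP//B3LYP-D3(BJ)/def2-SVP in the gas phase.

The remaining level returns a 32.1 kcal/mol barrier in electronic energy above the minimum at the reactant end of the path at ωB97M-V/def2-TZVP//B3LYP-D3(BJ)/def2-SVP in the gas phase. Between the end points it has a reaction energy of -17.8 kcal/mol in electronic energy between the minima at the two ends of the path at ωB97M-V/def2-TZVP//B3LYP-D3(BJ)/def2-SVP in the gas phase. Against the geometry's own level, in electronic energy in the gas phase, the change from B3LYP-D3(BJ)/def2-SVP to ωB97M-V/def2-TZVP//B3LYP-D3(BJ)/def2-SVP raises the barrier, counted from the minimum at the reactant end of the path, by 1.8 kcal/mol.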